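A: The forecaster could see the structures and the bonds that change, and it saw no number of the calculation. The step as drawn: `C[C:11]([CH:5]=[CH2:4])([O:3][c:6]1c(OC)c(O)[c:1]([c:7]([cH:8]1)C/C=C/c1ccccc1)OC)C>>c1ccc(/C=C/C[C:7]2[C@@H:8]([CH2:4][CH:5]=[C:11](C)C)[C:6](C(OC)=C([C:1]=2OC)O)=[O:3])cc1`

B: Name it, then read the drawing for me.

A: The reaction is the Claisen rearrangement of an allyl aryl ether.

A: In the reactant, O3 joins the ring carbon C6 to C11, and C11 carries two methyl groups and a vinyl group made of C5 and C4. C8 is the ring carbon with a hydrogen, between C6 and C7. In the product, C4 is bonded to C8, C11 is no longer bonded to O3, C4-C5 is a single bond, C5-C11 is a double bond, and O3 is a carbonyl oxygen on C6, whose ring is no longer aromatic. So C4-C8 forms and C11-O3 breaks.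

B: What barrier would somebody expect from the drawing alone?

A: The forecaster reasoned from a plain ether of this class. It argued that disruption of the ring should make the barrier a demanding one. It reasoned that the two methyl groups on C11 should weaken the bond to O3. It expected C11 to carry partial positive charge at the transition state. The forecaster thought that the developing double bond between C5 and C11 should stabilise the transition state further.

B: What would count against that?

A: The forecaster judged that the chain on C7 should cost only a small penalty at C8.

B: And what lengths would go with that reasoning?

A: The forecaster expected a stretched C11-O3 bond because a tertiary carbon should favour cleavage. It expected the forming C4-C8 bond to remain long because bond making should be less advanced than bond breaking.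

B: Now the calculation. What stands behind its numbers?

A: The energies and structures were obtained with OrbMol v2, a neural network potential. The measure is gas-phase electronic energy, from the minimum at the start of the path. One starting conformer lies behind the barrier.

B: How high is the step?

A: The calculation arrives at a barrier of 31.0 kcal/mol. The blind forecast of 30.0 kcal/mol for the barrier lies 1.0 kcal/mol under the calculated value.

B: And the two sides against each other?

A: Next comes a reaction energy of 4.2 kcal/mol between the path's two minima.

B: What do the bonds look like at the transition state?

A: The Wiberg bond orders are those of GFN2-xTB. The two drawn changes carry a bond order of 0.33 for C4-C8 at the saddle point and a bond order of 0.27 for C11-O3. Around the ring, the saddle point has a bond order of 1.19 for C6-C8, a bond order of 1.26 for C8-C7 and a bond order of 1.49 for C7-C1. On the oxygen and the chain, it has a bond order of 1.42 for O3-C6, a bond order of 1.39 for C5-C11 and a bond order of 1.50 for C4-C5.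

B: And the distances, for the bond that forms?

A: The optimised structures give C4-C8 of length 1.57 Å at the product end of the path, and beside it a C4-C8 distance of 2.18 Å in the transition structure. The guess of 2.45 Å for C4-C8 is 0.27 Å longer than the calculated value.

B: And for the bond that breaks?

A: The reactant has a C11-O3 separation of 1.46 Å at the path's start, and the saddle point has C11-O3 of length 2.11 Å at the transition state. The forecast of 2.35 Å for C11-O3 is 0.24 Å longer than the calculated value. The potential was trained to match ωB97M-V in def2-TZVPD. A fit to DFT on related steps lowered the energy of the saddle point by three tenths of a kcal/mol.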